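Made and broken in `[CH:5]#[N+:9][NH-:7].CO[C@H](C)[CH:2]=[O:3]>>CO[C@H](C)[C@@H:2]1[NH:7][N:9]=[CH:5][O:3]1`: C5-O3 and N7-C2 are the two new bonds, and none is drawn as broken. As drawn, from left to right, this step is a 1,3-dipolar cycloaddition of a nitrile imine to a carbonyl group. On the left, `[CH:5]#[N+:9][NH-:7]` is the nitrile imine, a chain of three heavy atoms. C5 carries one hydrogen and a triple bond to N9, which bears the formal positive charge; N7 carries one hydrogen and the formal negative charge. Its partner `CO[C@H](C)[CH:2]=[O:3]` is an aldehyde: C2 carries one hydrogen and a double bond to O3, and it is joined to a stereocentre bearing a methoxy group and a methyl group. On the right, `CO[C@H](C)[C@@H:2]1[NH:7][N:9]=[CH:5][O:3]1` is one neutral molecule with a five-membered ring, running C2, N7, N9, C5, O3. C5-N9 drops to a double bond and O3-C2 drops to a single bond. C2 is now a stereocentre as drawn. Reaction energies are differences between the separate, relaxed molecules of the two sides; electronic energies in the gas phase are used throughout; only the level of the energy changes: the geometries are those of B3LYP-D3(BJ)/def2-SVP. From B3LYP-D3(BJ)/def2-SVP to ωB97M-V/def2-TZVP this step's reaction energy goes from -53.6 kcal/mol to -59.4 kcal/mol; the shift is -5.8 kcal/mol. Over 67 counted steps of this class, the shift has its median at -5.9 kcal/mol; -7.6 kcal/mol to -4.9 kcal/mol holds eight of ten; this step is among those counted and lies inside that span. On a further step of the class, the reaction energy at ωB97M-V/def2-TZVP is estimated as the one at B3LYP-D3(BJ)/def2-SVP less 5.9 kcal/mol, allowing 1.7 kcal/mol, as far as that span reaches from the median; such a margin covers the move from one level to the other and says nothing of the error left at the second. For this step the rule yields -53.6 kcal/mol less 5.9 kcal/mol, that is -59.5 kcal/mol, against -59.4 kcal/mol at ωB97M-V/def2-TZVP, 0.1 kcal/mol away, inside the margin.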